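`CC(=O)OC[n:9]1[n:3][c:8](-c2ccccc2)[o:4][c:5]1=O`

The reactant holds a five-membered ring. An acetoxymethyl group stands on N9 and a phenyl group on C8, while C5 carries an exocyclic carbonyl oxygen and is bonded to O4. N3, between N9 and C8, bears no substituent. The step is drawn as `CC(=O)OC[n:9]1[n:3][c:8](-c2ccccc2)[o:4][c:5]1=O>>CC(=O)OC[N-:9][N+:3]#[C:8]c1ccccc1.O=[C:5]=[O:4]`. The step drawn here, read from left to right, is a loss of carbon dioxide from a 1,3,4-oxadiazol-2(3H)-one to a nitrile imine. The drawing breaks two bonds, C8-O4 and N9-C5. O4 and C5 leave in carbon dioxide, and N9, N3 and C8 remain in the nitrile imine.

The forecaster reasoned that carbon dioxide would be a very stable product but that the nitrile imine would be an energy-rich dipole. It expected the phenyl group to relieve the charge separation only modestly. The acetoxymethyl group should give the anionic nitrogen no real stabilisation. The forecaster expected the step to be clearly uphill in electronic energy. The reverse addition of the nitrile imine to carbon dioxide should carry a barrier of its own. The forecaster reasoned that adding this cost to the endothermicity would give the forward barrier.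

What follows is electronic energy at ωB97M-V/def2-TZVP on geometries from B3LYP-D3(BJ)/def2-SVP in the gas phase wherever nothing else is named, with each barrier counted from the reactant at its lowest located minimum. The calculation finds a barrier of 56.7 kcal/mol in electronic energy above the reactant at its lowest located minimum at ωB97M-V/def2-TZVP//B3LYP-D3(BJ)/def2-SVP in the gas phase. On the height of the saddle point, the blind forecast of 37.0 kcal/mol for the barrier in electronic energy above the reactant at its lowest located minimum at ωB97M-V/def2-TZVP//B3LYP-D3(BJ)/def2-SVP in the gas phase was 19.7 kcal/mol too low.

That number can be restated in other kinds of energy. With zero-point energy, the step shows a barrier of 53.7 kcal/mol in electronic energy with zero-point energy above the reactant at its lowest located minimum at ωB97M-V/def2-TZVP//B3LYP-D3(BJ)/def2-SVP in the gas phase. For the same change on the geometries' own footing, going from electronic energy to electronic energy with zero-point energy at B3LYP-D3(BJ)/def2-SVP in the gas phase lowers the barrier, counted from the reactant at its lowest located minimum, by 2.9 kcal/mol. The enthalpy of activation is the heat content of the saddle point minus that of the reactant, with zero-point and thermal energy included in both. The enthalpy counterpart is a barrier of 54.3 kcal/mol in enthalpy above the reactant at its lowest located minimum at ωB97M-V/def2-TZVP//B3LYP-D3(BJ)/def2-SVP in the gas phase. Harmonic free energy brings a barrier of 52.5 kcal/mol in free energy (harmonic, 1 atm) above the reactant at its lowest located minimum at ωB97M-V/def2-TZVP//B3LYP-D3(BJ)/def2-SVP in the gas phase. Treating the low modes after Grimme brings a barrier of 53.0 kcal/mol in free energy (low modes after Grimme, 1 atm) above the reactant at its lowest located minimum at ωB97M-V/def2-TZVP//B3LYP-D3(BJ)/def2-SVP in the gas phase. Under the other standard state, the harmonic treatment has a barrier of 52.5 kcal/mol in free energy (harmonic, 1 M) above the reactant at its lowest located minimum at ωB97M-V/def2-TZVP//B3LYP-D3(BJ)/def2-SVP in the gas phase. The treatment of low modes there has a barrier of 53.0 kcal/mol in free energy (low modes after Grimme, 1 M) above the reactant at its lowest located minimum at ωB97M-V/def2-TZVP//B3LYP-D3(BJ)/def2-SVP in the gas phase.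

Next the geometries stay fixed while the method changes. With the saddle point and the minima on both sides kept as optimised at B3LYP-D3(BJ)/def2-SVP, the barrier in electronic energy above the reactant at its lowest located minimum in the gas phase comes to 51.3 kcal/mol at B3LYP-D3(BJ)/def2-SVP, 52.2 kcal/mol at B3LYP/6-31G(d), 51.7 kcal/mol at B3LYP-D3(BJ)/6-31G(d), 54.5 kcal/mol at ωB97X-D/6-311+G(d,p) and 56.7 kcal/mol at ωB97M-V/def2-TZVP. For the plain functional, set against B3LYP-D3(BJ)/def2-SVP, B3LYP/6-31G(d)//B3LYP-D3(BJ)/def2-SVP moves the barrier, counted from the reactant at its lowest located minimum, by 0.8 kcal/mol, which counts as about the same, both in electronic energy in the gas phase. Where the dispersion correction stays on, set against B3LYP-D3(BJ)/def2-SVP, B3LYP-D3(BJ)/6-31G(d)//B3LYP-D3(BJ)/def2-SVP moves the barrier, counted from the reactant at its lowest located minimum, by 0.3 kcal/mol, which counts as about the same, both in electronic energy in the gas phase. In the last comparison, set against B3LYP-D3(BJ)/def2-SVP, ωB97X-D/6-311+G(d,p)//B3LYP-D3(BJ)/def2-SVP raises the barrier, counted from the reactant at its lowest located minimum, by 3.1 kcal/mol, both in electronic energy in the gas phase.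

The path leads on to the products. Its two ends show a reaction energy in electronic energy between the minima at the two ends of the path at ωB97M-V/def2-TZVP//B3LYP-D3(BJ)/def2-SVP in the gas phase that comes to 43.8 kcal/mol. The geometry's own method gives a reaction energy in electronic energy between the minima at the two ends of the path at B3LYP-D3(BJ)/def2-SVP in the gas phase that comes to 38.3 kcal/mol. The separated molecules show a reaction energy in electronic energy between the separate, relaxed molecules of the two sides at ωB97M-V/def2-TZVP//B3LYP-D3(BJ)/def2-SVP in the gas phase that comes to 48.6 kcal/mol. The blind forecast of 20.0 kcal/mol for the reaction energy in electronic energy between the separate, relaxed molecules of the two sides at ωB97M-V/def2-TZVP//B3LYP-D3(BJ)/def2-SVP in the gas phase was 28.6 kcal/mol too low.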